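`N#C/[CH:4]=[CH:3]\[CH2:9][O:8][CH:5]=[CH2:6]`

Two bonds carry this rearrangement: C6-C4 forms and O8-C9 breaks. Around them the drawn structures shift their double bonds. C5-O8 rises to a double bond, and C9-C3 rises to a double bond. C6-C5 drops to a single bond, and C3-C4 drops to a single bond.

The reactant `N#C/[CH:4]=[CH:3]\[CH2:9][O:8][CH:5]=[CH2:6]` is an open chain in which O8 joins the vinyl carbons C5 and C6 to the methylene carbon C9. The cyano group stands on C4. In the product `N#C[C@H:4]([CH2:6][CH:5]=[O:8])[CH:3]=[CH2:9]` the same cyano group stands on a carbon that now bears four single bonds, with an aldehyde at C5 and a terminal vinyl group at C3 and C9. The whole change is written as `N#C/[CH:4]=[CH:3]\[CH2:9][O:8][CH:5]=[CH2:6]>>N#C[C@H:4]([CH2:6][CH:5]=[O:8])[CH:3]=[CH2:9]`.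

At the saddle point the reacting atoms form a ring of six atoms, in a chair shape. This saddle point and the minima on both sides were optimised at B3LYP-D3(BJ)/def2-SVP; every other level treated here is a single point on those geometries.

The case is discussed for one purpose only. A barrier quoted for this step is a barrier at some named level. How high is it at the level of the geometries? By how much does the number differ at each of the two other levels? On conventions, what follows is electronic energy at B3LYP-D3(BJ)/def2-SVP in the gas phase wherever nothing else is named, with each barrier counted from the reactant at its lowest located minimum.

The shifts come ahead of the barriers, and the level that keeps the basis set of the geometries is taken up to begin with. In the calculation, set against B3LYP-D3(BJ)/def2-SVP, ωB97X-D/def2-SVP//B3LYP-D3(BJ)/def2-SVP raises the barrier, counted from the reactant at its lowest located minimum, by 7.3 kcal/mol, both in electronic energy in the gas phase. Then comes the level with the triple-zeta basis set: set against B3LYP-D3(BJ)/def2-SVP, ωB97M-V/def2-TZVP//B3LYP-D3(BJ)/def2-SVP raises the barrier, counted from the reactant at its lowest located minimum, by 5.8 kcal/mol, both in electronic energy in the gas phase.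

Now the barriers themselves. The optimised structures yield a barrier in electronic energy above the reactant at its lowest located minimum at B3LYP-D3(BJ)/def2-SVP in the gas phase that comes to 29.2 kcal/mol. The single points of the next level return a barrier in electronic energy above the reactant at its lowest located minimum at ωB97X-D/def2-SVP//B3LYP-D3(BJ)/def2-SVP in the gas phase that comes to 36.4 kcal/mol. For the remaining level the computed value is a barrier in electronic energy above the reactant at its lowest located minimum at ωB97M-V/def2-TZVP//B3LYP-D3(BJ)/def2-SVP in the gas phase that comes to 34.9 kcal/mol.

The reaction energies are a separate matter and stand apart. The step has a reaction energy in electronic energy between the separate, relaxed molecules of the two sides at B3LYP-D3(BJ)/def2-SVP in the gas phase that comes to -12.8 kcal/mol. On the same structures the calculation finds a reaction energy in electronic energy between the separate, relaxed molecules of the two sides at ωB97X-D/def2-SVP//B3LYP-D3(BJ)/def2-SVP in the gas phase that comes to -15.1 kcal/mol. The series closes with a reaction energy in electronic energy between the separate, relaxed molecules of the two sides at ωB97M-V/def2-TZVP//B3LYP-D3(BJ)/def2-SVP in the gas phase that comes to -14.7 kcal/mol.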